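On seeing the two structures, the forecaster thought of an insertion: the nitrogen-oxygen unit of one molecule would wedge itself into a nitrogen-carbon single bond of the other. To fix the names, partner A is `C=N[N:4](C)[C:5](N)=O`, which bears N4 and C5, and partner B is `[NH:2]=[O:3]`, which bears N2 and O3. As drawn, N4 carries a methyl group, the nitrogen of the methylene hydrazone unit and the carbonyl carbon C5. C5 in turn carries an amino group and the carbonyl oxygen. In the product `C=N[N:4](C)[NH:2][O:3][C:5](N)=O` the atoms N2 and O3 stand between N4 and C5. The bond N4-C5 breaks. The bonds N4-N2 and C5-O3 are new bonds. The reacting atoms N4, C5, O3 and N2 form a ring of four atoms at the transition state.

The forecaster reasoned that the lone pair on N4 is shared with the carbonyl group, so that cleaving the link to the carbonyl carbon should cost real energy. It reasoned that the same sharing would leave this lone pair poorly available for the attack on the incoming nitrogen. The forecaster argued that the carbonyl carbon should take up the oxygen readily once the nitrogen-oxygen double bond loosens. Some help was expected from the hydrazone nitrogen next to the attacking atom. The forecaster judged that a ring of four centres would keep the orbitals from aligning, so that the climb from the complex should be a costly one. On the energy balance, the forecaster reasoned that the bonds given up and the bonds won would come close to cancelling. From this it concluded that the saddle point should be central. For the geometry, the forecaster pictured both the breaking nitrogen-carbon bond and the new nitrogen-nitrogen bond as stretched well beyond ordinary single-bond values.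

The geometry comes before the energy. Partner A starts with N4-C5 measuring 1.42 Å at the reactant end of the path. In the optimised saddle point the same bond appears as N4-C5 measuring 1.68 Å at the transition state. The forecast of 1.95 Å for N4-C5 came out 0.27 Å too long. The new link between the two partners is found as N4-N2 measuring 1.57 Å, on its way to N4-N2 measuring 1.36 Å at the product end of the path. For this contact, the blind forecast of 1.85 Å for N4-N2 at the transition state came out 0.28 Å too long. The fourth side of the ring is C5-O3 measuring 2.11 Å. The structure is a true saddle point, with a single imaginary frequency of 452i cm-1.

How far has each bond come at this point? A convention is needed for the answer: by bond order is meant the Wiberg bond order in the IAO basis, by charge the IAO charge, at B3LYP-D3(BJ)/def2-SVP. On that scale, N4-N2 has covered 71% of the way to its product bond order at the transition state, whereas C5-O3 has covered 23% of the way to its product bond order. For the bond that is given up, N4-C5 has covered 38% of the way to its product bond order. The nitrogen-oxygen unit of partner B is present as N2-O3 with a bond order of 1.15. Electron density has moved between the two molecules as well: partner A has given up 0.48 e of charge at the transition state. The oxygen atom goes from a charge of -0.24 e on O3 at the reactant end of the path to a charge of -0.59 e on O3 at the transition state. Averaged over the ring, the three forming and breaking bonds have made 44% of their change in bond order on average. As to where the saddle point lies on the path, the blind forecast that the transition state would be central holds: the saddle point is central.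

The remaining question is the height of the climb. On the convention for the energies, barriers are counted from the complex of the two partners; unless something else is named they are given in electronic energy, in the gas phase, at ωB97M-V/def2-TZVP//B3LYP-D3(BJ)/def2-SVP. The product side of the path is reached with a reaction energy in electronic energy between the minima at the two ends of the path at ωB97M-V/def2-TZVP//B3LYP-D3(BJ)/def2-SVP in the gas phase that comes to -16.5 kcal/mol. At this level and between these minima, the step runs further downhill than the near cancellation that the forecaster expected. The four-membered saddle point corresponds to a barrier in electronic energy above the complex of the two partners at ωB97M-V/def2-TZVP//B3LYP-D3(BJ)/def2-SVP in the gas phase that comes to 37.3 kcal/mol. The blind forecast of 42.0 kcal/mol for the barrier in electronic energy above the complex of the two partners at ωB97M-V/def2-TZVP//B3LYP-D3(BJ)/def2-SVP in the gas phase came out 4.7 kcal/mol too high.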